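In `CCC(=O)[N-:7][N+:6](C)=[CH2:9].C[Se][CH:4]=[CH2:1]>>CCC(=O)[N:7]1[N:6](C)[CH2:9][C@H:4]([Se]C)[CH2:1]1`, the bonds to be made are C9-C4 and N7-C1. C9-N6 drops to a single bond, and C4-C1 drops to a single bond. The step drawn here, read from left to right, is a 1,3-dipolar cycloaddition of an azomethine imine to an alkene. The azomethine imine `[CH2:9]=[N+:6](C)[N-:7]C(=O)CC` is a chain of three reacting atoms. C9 is a methylene end, double-bonded to N6; N6 carries a methyl group and the formal positive charge; N7, joined to N6, carries the formal negative charge and bears a propanoyl group through its carbonyl carbon. The alkene `[CH2:1]=[CH:4][Se]C` has two unlike ends: C4 bears one hydrogen and the methylseleno group, attached through selenium, while C1 is a methylene end. The product `CCC(=O)[N:7]1[CH2:1][C@@H:4]([Se]C)[CH2:9][N:6]1C` is one neutral molecule with a saturated five-membered ring made up of N7, N6, C9, C4 and C1, and neither nitrogen has a formal charge. In that ring, C4 lies between the methylene carbons C9 and C1. C4 is the one stereocentre of the product, drawn with a single configuration. The structures are the gas-phase ones throughout, and a solvent model is laid on them in single-point calculations; every barrier is taken from the separated molecules; the level is B3LYP-D3(BJ)/def2-SVP throughout, and the kind of energy is electronic. The transition state computed for this step is the exo one. This step has a barrier of 8.0 kcal/mol in the gas phase and one of 9.3 kcal/mol in a conductor-like polarizable continuum model of toluene: a change of +1.3 kcal/mol. Looking at all 222 counted steps of this class, eight of ten shifts lie from +0.8 kcal/mol to +2.6 kcal/mol, around a median of +1.6 kcal/mol; this step belongs to those counted and lies within that span. When a further step of the class is taken up, add 1.6 kcal/mol to its barrier in the gas phase to estimate the one in the conductor-like model of toluene, the margin being 1.0 kcal/mol, the farthest that the span runs from its median; the margin takes up the spread of the shift: how near a continuum model comes to a real solvent is another matter; the margin of this class is larger than half of its median shift (1.0 kcal/mol against 1.6 kcal/mol): in eight of ten counted steps the barrier shifts the same way, by +0.8 kcal/mol at one end and +2.6 kcal/mol at the other. Worked through for this step, 8.0 kcal/mol plus 1.6 kcal/mol equals 9.6 kcal/mol, beside 9.3 kcal/mol computed in the conductor-like model of toluene, and that leaves 0.3 kcal/mol, inside the margin; had nothing been added, 1.3 kcal/mol would lie between the two.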